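`C[C:5](=[O:3])[CH2:9][B:4](c1cccnc1)c1cccnc1`

Two pyridine rings sit on the boron atom B4, and B4 sits on the methylene carbon C9. C9 is bonded to the carbonyl carbon C5, which also carries a methyl group and the double-bonded oxygen O3. So boron stands at one end of a short chain that runs through C9 and C5 to O3. The step as drawn is `C[C:5](=[O:3])[CH2:9][B:4](c1cccnc1)c1cccnc1>>C[C:5]([O:3][B:4](c1cccnc1)c1cccnc1)=[CH2:9]`. On the right-hand side B4 is bonded to O3 and has kept both pyridine rings, and C5 has kept its methyl group. Reading across, B4-C9 breaks and B4-O3 is the new bond. C9-C5 rises to a double bond, and C5-O3 drops to a single bond. The step drawn here, read from left to right, is a 1,3-shift of boron from carbon to oxygen in an alpha-boryl ketone.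

Before I plan around this shift, I want a figure for its barrier, and I want to know how far that figure depends on the level of theory. The calculation located the saddle point and the minima on both sides at B3LYP-D3(BJ)/def2-SVP, and every other level here is a single point on those same structures. How high is the saddle point above the reactant at each level? Which way does each other level move that figure, and by how much? And what becomes of the reaction energy across the same levels?

What follows is electronic energy at B3LYP-D3(BJ)/def2-SVP in the gas phase wherever nothing else is named, with each barrier counted from the reactant at its lowest located minimum. I take the shifts ahead of the barriers themselves. Two of the other levels differ from the geometry's own in the basis set alone. For the first of these two, set against B3LYP-D3(BJ)/def2-SVP, B3LYP-D3(BJ)/6-31G(d)//B3LYP-D3(BJ)/def2-SVP raises the barrier, counted from the reactant at its lowest located minimum, by 1.2 kcal/mol, both in electronic energy in the gas phase. For the second, set against B3LYP-D3(BJ)/def2-SVP, B3LYP-D3(BJ)/def2-TZVP//B3LYP-D3(BJ)/def2-SVP raises the barrier, counted from the reactant at its lowest located minimum, by 1.8 kcal/mol, both in electronic energy in the gas phase. The remaining two levels carry another functional and another basis set as well. With the third level, set against B3LYP-D3(BJ)/def2-SVP, M06-2X/6-311+G(d,p)//B3LYP-D3(BJ)/def2-SVP lowers the barrier, counted from the reactant at its lowest located minimum, by 1.6 kcal/mol, both in electronic energy in the gas phase. And with the fourth, set against B3LYP-D3(BJ)/def2-SVP, ωB97M-V/def2-TZVP//B3LYP-D3(BJ)/def2-SVP lowers the barrier, counted from the reactant at its lowest located minimum, by 2.7 kcal/mol, both in electronic energy in the gas phase.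

Now the barriers themselves, in the same order. Keeping the structures of the saddle point and of the minima on both sides as B3LYP-D3(BJ)/def2-SVP gave them, the barrier in electronic energy above the reactant at its lowest located minimum in the gas phase is 11.7 kcal/mol at B3LYP-D3(BJ)/def2-SVP, 12.9 kcal/mol at B3LYP-D3(BJ)/6-31G(d), 13.5 kcal/mol at B3LYP-D3(BJ)/def2-TZVP, 10.1 kcal/mol at M06-2X/6-311+G(d,p) and 9.0 kcal/mol at ωB97M-V/def2-TZVP.

The reaction energy sets the ketone with boron on carbon against the isomer with boron on oxygen. The calculation has a -14.5 kcal/mol reaction energy in electronic energy between the separate, relaxed molecules of the two sides at B3LYP-D3(BJ)/def2-SVP in the gas phase for this change. The two changes of basis set bring a -13.0 kcal/mol reaction energy in electronic energy between the separate, relaxed molecules of the two sides at B3LYP-D3(BJ)/6-31G(d)//B3LYP-D3(BJ)/def2-SVP in the gas phase and a -13.8 kcal/mol reaction energy in electronic energy between the separate, relaxed molecules of the two sides at B3LYP-D3(BJ)/def2-TZVP//B3LYP-D3(BJ)/def2-SVP in the gas phase. The remaining two levels bring a -14.4 kcal/mol reaction energy in electronic energy between the separate, relaxed molecules of the two sides at M06-2X/6-311+G(d,p)//B3LYP-D3(BJ)/def2-SVP in the gas phase and a -13.9 kcal/mol reaction energy in electronic energy between the separate, relaxed molecules of the two sides at ωB97M-V/def2-TZVP//B3LYP-D3(BJ)/def2-SVP in the gas phase.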